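Question: when `N#CC/C=[S+]/[O-]` adds across the triple bond of `CC#Cc1ccoc1`, which two ring-closing paths are open, and what barrier does each have?

In `N#CC/[CH:3]=[S+:1]/[O-:2]`, C3 carries a cyanomethyl group and a hydrogen and is double-bonded to S1, and S1 carries O2, drawn with a positive charge on sulfur and a negative charge on oxygen. In `C[C:6]#[C:9]c1ccoc1`, the triple bond joins C6, which carries a methyl group, to C9, which carries a furan ring. The unit that adds has C3 and O2 as its ends and S1 as its centre, and the two alkyne carbons take up those ends. Either way a ring of five atoms closes, holding C3, S1, O2, C6 and C9; C3-S1 drops to a single bond and C6-C9 drops to a double bond.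

The two paths differ in which end goes to which carbon. Path 2 is `N#CC/[CH:3]=[S+:1]/[O-:2].C[C:6]#[C:9]c1ccoc1>>C[C:6]1=[C:9](c2ccoc2)[C@@H:3](CC#N)[S:1][O:2]1`. Here C3-C9 forms and O2-C6 forms, with the furan-bearing C9 beside C3 and the methyl-bearing C6 beside O2. Path 1 is `N#CC/[CH:3]=[S+:1]/[O-:2].C[C:6]#[C:9]c1ccoc1>>C[C:6]1=[C:9](c2ccoc2)[O:2][S:1][C@H:3]1CC#N`. Here C3-C6 forms and O2-C9 forms, with the methyl-bearing C6 beside C3 and the furan-bearing C9 beside O2.

The forecaster reasoned that C3 would be the electrophilic end of the unit and O2 the nucleophilic end. It reasoned that the furan ring would stabilise positive character on C9, so that C6 should be the more nucleophilic alkyne carbon. The forecaster thought that C6 would reach toward C3 and that O2 would then finish the ring at C9. On path 2, C3 would have to bond to the less nucleophilic C9, and the charge building on the alkyne would find no help from the furan ring. The forecaster expected that path 1 would have the lower barrier, and that the gap to path 2 would be moderate.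

Energies are given in electronic energy at ωB97M-V/def2-TZVP//B3LYP-D3(BJ)/def2-SVP in the gas phase, unless something else is named, and a barrier is counted from the separated molecules. On the order of the two paths, the blind forecast that path 1 would have the lower barrier does not hold: the barrier in electronic energy above the separated molecules at ωB97M-V/def2-TZVP//B3LYP-D3(BJ)/def2-SVP in the gas phase on path 1, 22.4 kcal/mol, is higher than that on path 2, 19.5 kcal/mol. The blind forecast of 3.0 kcal/mol for the gap by which path 1 would lie below the other, both barriers taken in electronic energy above the separated molecules at ωB97M-V/def2-TZVP//B3LYP-D3(BJ)/def2-SVP in the gas phase, came out 5.9 kcal/mol too large.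

Path 2 is favoured over path 1, of the paths computed, and the barrier in electronic energy above the separated molecules at ωB97M-V/def2-TZVP//B3LYP-D3(BJ)/def2-SVP in the gas phase of path 2 lies 2.9 kcal/mol below that of path 1. For the products, the reaction energy in electronic energy between the separate, relaxed molecules of the two sides at ωB97M-V/def2-TZVP//B3LYP-D3(BJ)/def2-SVP in the gas phase on path 2, -55.7 kcal/mol, is lower than that on path 1, -54.1 kcal/mol.

The transition states come next. By bond order is meant the Wiberg bond order in the IAO basis, by charge the IAO charge, at B3LYP-D3(BJ)/def2-SVP. The transition state is early in both paths, and the two paths are about the same in the mean share of their change in bond order that the two forming bonds have made and the charge on C3, all at the transition state. The remaining questions concern the balance between the forming bonds and the charges on the reacting atoms. The synchronicity at the transition state of path 2, 0.97, is larger than that at the transition state of path 1, 0.77. On path 2 itself, at the transition state of path 2, C3-C9 and O2-C6 are about equally far along.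

The alkyne carbons offer a further contrast. Path 2 has a charge of -0.11 e on C9 at the transition state of path 2 and a charge of 0.08 e on C6. Path 1 has a charge of -0.07 e on C6 at the transition state of path 1 and a charge of 0.03 e on C9. At the oxygen end, the charge on O2 at the transition state of path 1, -0.72 e, is more negative than that at the transition state of path 2, -0.69 e.

For comparison, the barrier in electronic energy above the separated molecules at B3LYP-D3(BJ)/def2-SVP in the gas phase on path 2, 9.5 kcal/mol, is lower than that on path 1, 12.2 kcal/mol.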